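In `C[C:2]([CH3:7])=[CH:4][C-:5](C)[N+:9]#[C:8]c1ccc(F)cc1>>C[C:2](=[CH2:7])/[CH:4]=[C:5](C)\[N:9]=[CH:8]\c1ccc(F)cc1`, the bond H7-C8 has to form and the bond H7-C7 has to break. As drawn, from left to right, this step is a [1,6] shift of hydrogen from a methyl group, cis to the dipole on the far carbon of the vinyl group, to the nitrile carbon of a C-vinyl nitrile ylide, giving a 2-azatriene. The structures as drawn show where H7 starts and where it ends. C7 is one of the two methyl carbons on C2, C2 is double-bonded to C4, and C4 is joined to C5, which carries the formal negative charge and a methyl group. C5 is bonded to N9, which carries the formal positive charge and a triple bond to C8, and C8 bears the fluorophenyl ring. Across the step, C7-C2 rises to a double bond, C4-C5 rises to a double bond and C2-C4 drops to a single bond, while the triple bond at N9 is drawn double in the product and both formal charges are gone.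

The saddle point and the minima on both sides were optimised at B3LYP-D3(BJ)/def2-SVP in the gas phase, and every other level here is a single point on those geometries. How high does the barrier stand at that level? What does each other level give, and how far does each lie from that first number? The setting, unless another is named: electronic energy, B3LYP-D3(BJ)/def2-SVP, the gas phase, with a barrier measured from the reactant at its lowest located minimum.

The starting number is a barrier of 10.5 kcal/mol above the reactant at its lowest located minimum, in electronic energy at B3LYP-D3(BJ)/def2-SVP in the gas phase. A first single point takes the dispersion term away and arrives at a barrier of 11.1 kcal/mol above the reactant at its lowest located minimum, in electronic energy at B3LYP/def2-SVP//B3LYP-D3(BJ)/def2-SVP in the gas phase. Two further single points vary the basis set: one comes to a barrier of 10.9 kcal/mol above the reactant at its lowest located minimum, in electronic energy at B3LYP-D3(BJ)/6-31G(d)//B3LYP-D3(BJ)/def2-SVP in the gas phase, the other to a barrier of 11.8 kcal/mol above the reactant at its lowest located minimum, in electronic energy at B3LYP-D3(BJ)/def2-TZVP//B3LYP-D3(BJ)/def2-SVP in the gas phase. Another density functional enters with a barrier of 8.8 kcal/mol above the reactant at its lowest located minimum, in electronic energy at PBE0-D3(BJ)/def2-SVP//B3LYP-D3(BJ)/def2-SVP in the gas phase. The final single point, with a different functional and basis set again, brings a barrier of 14.1 kcal/mol above the reactant at its lowest located minimum, in electronic energy at ωB97M-V/def2-TZVP//B3LYP-D3(BJ)/def2-SVP in the gas phase.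

Now the reaction energies, taken in the same sequence of levels. The series opens with a reaction energy of -25.0 kcal/mol between the reactant and the product, each at its lowest located minimum, in electronic energy at B3LYP-D3(BJ)/def2-SVP in the gas phase, and next to it stands a reaction energy of -24.8 kcal/mol between the reactant and the product, each at its lowest located minimum, in electronic energy at B3LYP/def2-SVP//B3LYP-D3(BJ)/def2-SVP in the gas phase. The two single points that vary the basis set give a reaction energy of -25.9 kcal/mol between the reactant and the product, each at its lowest located minimum, in electronic energy at B3LYP-D3(BJ)/6-31G(d)//B3LYP-D3(BJ)/def2-SVP in the gas phase and a reaction energy of -25.3 kcal/mol between the reactant and the product, each at its lowest located minimum, in electronic energy at B3LYP-D3(BJ)/def2-TZVP//B3LYP-D3(BJ)/def2-SVP in the gas phase. The remaining two give a reaction energy of -24.7 kcal/mol between the reactant and the product, each at its lowest located minimum, in electronic energy at PBE0-D3(BJ)/def2-SVP//B3LYP-D3(BJ)/def2-SVP in the gas phase and a reaction energy of -26.9 kcal/mol between the reactant and the product, each at its lowest located minimum, in electronic energy at ωB97M-V/def2-TZVP//B3LYP-D3(BJ)/def2-SVP in the gas phase.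

What separates each barrier from the one at the level of the geometry? At B3LYP-D3(BJ)/def2-SVP, in electronic energy, the D3(BJ) dispersion term moves the barrier, counted from the reactant at its lowest located minimum, by 0.6 kcal/mol: the two values count as about the same. For the first of the two basis-set single points, in electronic energy in the gas phase, the change from B3LYP-D3(BJ)/def2-SVP to B3LYP-D3(BJ)/6-31G(d)//B3LYP-D3(BJ)/def2-SVP moves the barrier, counted from the reactant at its lowest located minimum, by 0.4 kcal/mol: the two values count as about the same. For the second, in electronic energy in the gas phase, the change from B3LYP-D3(BJ)/def2-SVP to B3LYP-D3(BJ)/def2-TZVP//B3LYP-D3(BJ)/def2-SVP raises the barrier, counted from the reactant at its lowest located minimum, by 1.3 kcal/mol. Then comes the other density functional: in electronic energy in the gas phase, the change from B3LYP-D3(BJ)/def2-SVP to PBE0-D3(BJ)/def2-SVP//B3LYP-D3(BJ)/def2-SVP lowers the barrier, counted from the reactant at its lowest located minimum, by 1.7 kcal/mol. Finally, in electronic energy in the gas phase, the change from B3LYP-D3(BJ)/def2-SVP to ωB97M-V/def2-TZVP//B3LYP-D3(BJ)/def2-SVP raises the barrier, counted from the reactant at its lowest located minimum, by 3.6 kcal/mol.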